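Notes to self on the ring opening of `CC1(C)CCNO1`. The forecaster could see the drawn structures, the list of bonds that change, the level and the medium. It could see no energy, no length and no bond order from the calculation.

What the drawing says: `C[C:6]1(C)[O:7][NH:3][CH2:2][CH2:8]1>>C[C:6](C)=[CH2:8].[O-:7][NH+:3]=[CH2:2]`. The starting ring has five members. C8-C2 breaks and C6-O7 breaks, and the ring falls into two fragments, `[CH2:8]=[C:6](C)C` and `[CH2:2]=[NH+:3][O-:7]`. C6 carries two methyl groups, while C8 and C2 are both methylene carbons. In the second fragment nitrogen bears the formal positive charge and oxygen the formal negative one. The five reacting atoms make up the whole ring.

Now the forecast, in short. The forecaster reasoned that this step is a dipolar cycloaddition run backwards. It reasoned that the forward addition trades two pi bonds for two sigma bonds, so the reverse should cost a lot of energy. The barrier was expected to lie above that cost by whatever the addition itself needs. On the lengths, the forecaster argued that the carbon-oxygen bond sits on a carbon with two methyl groups, and that these should support positive character as it opens. That bond was therefore expected to be the more stretched of the two at the saddle point. The carbon-carbon bond between the two methylene groups should be stretched by a smaller amount, in the forecaster's view. On position, the forecaster reasoned that an energy-costly step should have a transition state that looks like the separated fragments.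

Then the calculation. On the shape of the path, the path runs in one stage. The ring starts with C8-C2 at 1.54 Å at the reactant end of the path and C6-O7 at 1.46 Å. The saddle point shows lengths of 2.20 Å for C8-C2 and 2.21 Å for C6-O7 at the transition state, and it has a single imaginary frequency of 420i cm-1. One convention for what comes next: by bond order is meant the Wiberg bond order in the IAO basis, by charge the IAO charge, at B3LYP-D3(BJ)/def2-SVP. The calculation finds that the bond order of C8-C2 at the transition state, 0.38, is larger than that of C6-O7, 0.28. In terms of progress, on average the two breaking bonds stand at 66% of their change in bond order at the transition state.

For the energies, the level is ωB97M-V/def2-TZVP//B3LYP-D3(BJ)/def2-SVP in the gas phase and the energies are given in electronic energy, unless something else is named; a barrier is counted from the minimum at the reactant end of the path. The calculation gives a 51.8 kcal/mol barrier in electronic energy above the minimum at the reactant end of the path at ωB97M-V/def2-TZVP//B3LYP-D3(BJ)/def2-SVP in the gas phase. The two ends of the path are separated by a reaction energy of 32.8 kcal/mol in electronic energy between the minima at the two ends of the path at ωB97M-V/def2-TZVP//B3LYP-D3(BJ)/def2-SVP in the gas phase.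

Verdicts, item by item. On the barrier: the blind forecast of 46.0 kcal/mol for the barrier in electronic energy above the minimum at the reactant end of the path at ωB97M-V/def2-TZVP//B3LYP-D3(BJ)/def2-SVP in the gas phase came out 5.8 kcal/mol too low. On the carbon-carbon length: the blind forecast of 2.15 Å for C8-C2 at the transition state came out 0.05 Å too short, which counts as a hit. On the carbon-oxygen length: the forecast of 2.35 Å for C6-O7 came out 0.14 Å too long, which counts as a hit. On the position of the saddle point: the blind forecast that the transition state would be late holds: this is a late transition state.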